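The open-chain reactant `C[C:3](C)=[CH:8][CH:4]=[C:9](N)N` is a four-carbon chain with two double bonds, and its substituents sit on the two ends. C3 carries two methyl groups. C9 carries two amino groups. The inner atoms C8 and C4 each bear one hydrogen. In the product `C[C:3]1(C)[CH:8]=[CH:4][C:9]1(N)N` the ends are joined: C9-C3 forms, and a ring of four atoms closes. In the drawn structures C9-C4 drops to a single bond, C3-C8 drops to a single bond, and C4-C8 rises to a double bond. Both ring atoms of the new bond hold four substituents other than hydrogen in the product, and the amino groups no longer stand on a double bond.

From the structures alone the forecaster reasoned that the bond shift and the turning of the chain ends would be coupled, so that the path should pass over a single saddle with no intermediate. The forecaster argued that the amino groups would stabilise the open chain, and that giving up this stabilisation for a four-membered ring with two fully substituted neighbours should make the closure cost energy. Such a costly closure was expected to put the transition state near the product side, with the ends already close together. For the height, the forecaster assumed that the closure of a plain chain of this kind would already be demanding, and it reasoned that the cost of pressing the two substituted ends together should come on top. The amino lone pairs might ease the electronic part, but the forecaster judged that the penalties would outweigh this.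

To follow the path two conventions are needed: bond orders are Wiberg bond orders in the IAO basis, and the level is B3LYP-D3(BJ)/def2-SVP in the gas phase and the energies are given in electronic energy, unless something else is named; a barrier is counted from the minimum at the reactant end of the path. The thing to watch is the distance between the two chain ends. At the start of the stretch, 2% into the stretch of the path in which the bonds change, the electronic energy at B3LYP-D3(BJ)/def2-SVP in the gas phase stands at 34.9 kcal/mol above the minimum at the reactant end of the path; C9-C3 is 2.59 Å long (bond order 0.10). Where does the saddle point lie between this point and the ring? The transition state lies at 50% of the stretch of the path in which the bonds change, and C9-C3 reaches half of its change at 53% of that stretch. On the position of the saddle: the blind forecast that the transition state would be late does not hold: judged by how far the bond changes have come, the transition state is central. At the top the calculation gives a barrier of 46.7 kcal/mol in electronic energy above the minimum at the reactant end of the path at B3LYP-D3(BJ)/def2-SVP in the gas phase. A single-point energy on the same geometries gives a barrier of 48.2 kcal/mol in electronic energy above the minimum at the reactant end of the path at ωB97M-V/def2-TZVP//B3LYP-D3(BJ)/def2-SVP in the gas phase. On the height: the blind forecast of 39.0 kcal/mol for the barrier in electronic energy above the minimum at the reactant end of the path at B3LYP-D3(BJ)/def2-SVP in the gas phase came out 7.7 kcal/mol too low. Beyond the top the same distance is again the quantity to look at, now close to the ring. There, 95% into the stretch of the path in which the bonds change, the electronic energy at B3LYP-D3(BJ)/def2-SVP in the gas phase stands at 34.6 kcal/mol above the minimum at the reactant end of the path; C9-C3 is 1.77 Å long (bond order 0.80). On the shape of the path: the blind forecast that the path would run in one stage holds: along the path the bonds change in one stage.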